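In `C[C:8](=[O:7])/[CH:6]=[CH:2]\[O:4][C:1](=O)C1CCCC1>>C/[C:8]([O:7][C:1](=O)C1CCCC1)=[CH:6]/[CH:2]=[O:4]`, the bond to be made is O7-C1 and the bond to be broken is O4-C1. As drawn, from left to right, this step is a 1,5-shift of an acyl group between the two oxygens of an enol ester of a 1,3-dicarbonyl compound.

What does the reactant hold between these two oxygens? O7 is the oxygen of a ketone, double-bonded to C8, and C8 also bears a methyl group. C8 is joined to C6, and C6 is double-bonded to C2. Each of these two alkene carbons bears one hydrogen. C2 is joined to O4, and O4 is the oxygen that links this chain to C1. Across the double bond between C6 and C2, as drawn, C8 and O4 stand on the same side.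

What stands on C1? This carbon bears its own carbonyl oxygen, which has no label, and a cyclopentyl group, a saturated ring of five carbons. Neither of these two attachments is among the bonds that change, and the group at C1 is drawn alike on both sides of the reaction. What differs is the oxygen that holds it.

Which bonds change besides the two at C1? There are four, and each keeps its two atoms joined. C2-O4 rises to a double bond and C6-C2 drops to a single bond. C8-C6 rises to a double bond and O7-C8 drops to a single bond.

What is new in the product `C/[C:8](=[CH:6]/[CH:2]=[O:4])[O:7][C:1](=O)C1CCCC1`? C2 with its hydrogen is now an aldehyde carbon. O7 is now the ester oxygen, and it stands on an alkene carbon that also bears the methyl group. Across the new double bond, O7 and C2 stand on the same side.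

In this class one molecule passes through the saddle point; level, geometries and harmonic frequencies: B3LYP-D3(BJ)/def2-SVP, gas phase; both barriers count from the reactant at its lowest located minimum. Vibrations keep half a quantum each even at absolute zero: the zero-point energy; its change on the way to the saddle point goes into the barrier. In electronic energy 14.8 kcal/mol, with zero-point energy 13.9 kcal/mol: this reaction's correction comes to -0.9 kcal/mol. Over 213 counted reactions of the class: a median of -0.5 kcal/mol, -0.9 kcal/mol to -0.3 kcal/mol for four in five. What to try on a further reaction of the class: take off 0.5 kcal/mol, allow a margin of 0.4 kcal/mol; at least four cases in five stayed inside that. Here: 14.8 kcal/mol less 0.5 kcal/mol leaves 14.3 kcal/mol, against 13.9 kcal/mol computed: 0.4 kcal/mol apart, inside the margin.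

How often such an estimate holds was counted on some computed cases of the class; for further cases it may hold less often.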